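What could the forecaster see? The drawn structures, the bonds that change, the level and the medium. What it could not see was any number from the calculation: no energy, no length, no bond order. Its reasoning had to start from the drawing, and a sceptic starts there too.

The step as drawn is `C[C:7](=O)[C@:5]1(C)[CH:8]=[CH:3][C:6](OC(F)(F)F)=[CH:1]1>>C[C:7](=O)[C@H:8]1[C:5](C)=[CH:1][C:6](OC(F)(F)F)=[CH:3]1`. As drawn, from left to right, this step is a [1,5]-sigmatropic shift of an acyl group around a cyclopentadiene ring.

What does the drawing itself fix? The reactant is a five-membered carbon ring. C5 carries a methyl group and the acetyl group, whose carbonyl carbon is C7, and C6 carries the trifluoromethoxy group. C7-C5 breaks and C7-C8 forms. C5 keeps its methyl group, and C8 ends up with the acetyl group. Around the ring, C5-C1 and C3-C6 rise to double bonds, while C8-C3 and C6-C1 drop to single bonds. The drawing leaves open how high the barrier is, how long the two partial bonds are at the transition state, and where on the path that point lies.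

The forecaster assumed a concerted shift. It pictured the acetyl group passing through a bridged arrangement, with C7 partially bonded to C5 and C8 at once. It reasoned that acyl groups migrate well, since the carbonyl carbon could accept electron density from the diene fragment in that geometry. The barrier should therefore stay beneath what a plain alkyl group would show. The forecaster judged the trifluoromethoxy group too remote to change the picture much. From these thoughts the forecaster inferred a definite height for the barrier. It expected both partial bonds from C7 to be long and close to each other in length, with the bond to C5 a little shorter than the bond to C8. The forecaster concluded that distances this balanced would make the transition state central.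

What has to be checked? To begin with, is there a saddle point for this shift at all? The optimised structure has a single imaginary frequency of 504i cm-1. C7-C8 makes up 51% of the stretching of the two forming and breaking bonds in the imaginary mode, and C7-C5 makes up 49% of the stretching of the two forming and breaking bonds in the imaginary mode. Does anything interrupt the way from one end to the other? The path has a single stage.

Next, the distances. How far has C7-C5 stretched by the saddle point? The path begins with C7-C5 at 1.57 Å at the reactant end of the path and reaches C7-C5 at 1.94 Å at the transition state. The forecast of 2.12 Å for C7-C5 proved 0.18 Å too long.

What of C7-C8, the bond being made? Set beside C7-C8 at 1.55 Å at the product end of the path, the transition state has C7-C8 at 1.94 Å at the transition state. The forecast of 2.22 Å for C7-C8 proved 0.28 Å too long. Side by side, C7-C8 at the transition state, 1.94 Å, and C7-C5, 1.94 Å, are about the same.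

A distance alone leaves open how much bonding is there. By bond order is meant the Wiberg bond order in the IAO basis, by charge the IAO charge, at B3LYP-D3(BJ)/def2-SVP. The saddle point has C7-C5 with a bond order of 0.41 at the transition state and C7-C8 with a bond order of 0.40. The ring shows C5-C1 with a bond order of 1.30 and C3-C6 with a bond order of 1.37, the pair drawn single in the reactant. The other pair, drawn double in the reactant, has C8-C3 with a bond order of 1.35 at the transition state and C6-C1 with a bond order of 1.40.

How far along the path does this point lie? C7-C5 has covered 56% of the way to its product bond order, and C7-C8 has covered 42% of the way to its product bond order. The calculation assigns the step a synchronicity of 0.86 at the transition state. The two forming and breaking bonds have made 49% of their change in bond order on average at the transition state. As for the place of the transition state on the path, the blind forecast that the transition state would be central holds: the transition state is central.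

That leaves the energies, and a sceptic asks where the two ends lie before asking about the pass between them. Energies are given in electronic energy at ωB97M-V/def2-TZVP//B3LYP-D3(BJ)/def2-SVP in the gas phase and a barrier is counted from the reactant at its lowest located minimum, unless something else is named. The two ends stand apart by a reaction energy of -2.7 kcal/mol at ωB97M-V/def2-TZVP//B3LYP-D3(BJ)/def2-SVP in the gas phase, in electronic energy, between the reactant and the product, each at its lowest located minimum. And how high is the pass? The shift has to cross a 22.3 kcal/mol barrier at ωB97M-V/def2-TZVP//B3LYP-D3(BJ)/def2-SVP in the gas phase, in electronic energy, above the reactant at its lowest located minimum. The blind forecast of 23.0 kcal/mol for the barrier in electronic energy above the reactant at its lowest located minimum at ωB97M-V/def2-TZVP//B3LYP-D3(BJ)/def2-SVP in the gas phase proved 0.7 kcal/mol too high, which counts as a hit.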